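`O=[C:9]=[C:4](Cl)Cl.CC(C)(C(=O)C(F)(F)F)[C:8]#[CH:2]`

Two chlorine atoms on C4, an oxygen atom on C9, a hydrogen atom on C2 and a branched carbon substituent on C8 are what the drawing places at the reacting atoms of `O=[C:9]=[C:4](Cl)Cl.CC(C)(C(=O)C(F)(F)F)[C:8]#[CH:2]>>CC(C)(C(=O)C(F)(F)F)[C:8]1=[CH:2][C:4](Cl)(Cl)[C:9]1=O`. The step drawn here, read from left to right, is a [2+2] cycloaddition of a ketene with an alkyne to a cyclobutenone. In the ketene `O=[C:9]=[C:4](Cl)Cl`, C9 has two double bonds, one to oxygen and one to C4. In the alkyne `CC(C)(C(=O)C(F)(F)F)[C:8]#[CH:2]`, C8 and C2 share a triple bond, and C2 is the terminal carbon of the chain. The carbon attached to C8 bears two methyl groups and a carbonyl group, and the carbonyl carbon in turn bears a trifluoromethyl group. The product `CC(C)(C(=O)C(F)(F)F)[C:8]1=[CH:2][C:4](Cl)(Cl)[C:9]1=O` is a single molecule that contains every atom of both partners. Two bonds form: C4-C2 joins the chlorine-bearing carbon of the ketene to the terminal carbon of the alkyne, and C9-C8 joins the carbonyl carbon of the ketene to the substituted carbon of the alkyne. No pair of bonded atoms is separated on the product side. C4-C9 drops to a single bond, and C8-C2 appears as a double bond in place of the triple bond. The ring of the product has four atoms, all of them carbon. In it, C4 has four single bonds and C9 is a ketone carbon. The product has two carbonyl groups, linked through C8 and the carbon with the two methyl groups. All energies are electronic energies in the gas phase; both levels are run on one set of geometries, from B3LYP-D3(BJ)/def2-SVP; reaction energies are differences between the separate, relaxed molecules of the two sides. This step's reaction energy is -58.3 kcal/mol at B3LYP-D3(BJ)/def2-SVP and -55.5 kcal/mol at ωB97M-V/def2-TZVP: the reaction energy shifts by +2.8 kcal/mol. Over 108 counted steps of this class, the median shift is +2.4 kcal/mol and eight of ten fall between +0.3 kcal/mol and +3.7 kcal/mol; this step, one of those counted, lies inside that span. On a further step of the class, the class's rule gives that step's reaction energy at ωB97M-V/def2-TZVP as the one at B3LYP-D3(BJ)/def2-SVP plus 2.4 kcal/mol, allowing 2.1 kcal/mol, that span's farthest reach from its median; the margin tells how well the one level can stand in for the other in this class, not how accurate either is; in this class the margin exceeds half of the median shift (2.1 kcal/mol against 2.4 kcal/mol): eight of ten counted steps shift the same way, by anything from +0.3 kcal/mol to +3.7 kcal/mol, so the rule gives the direction rather than the size. Worked on this step, -58.3 kcal/mol plus 2.4 kcal/mol makes -55.9 kcal/mol; the value computed at ωB97M-V/def2-TZVP is -55.5 kcal/mol, a gap of 0.4 kcal/mol, inside the margin; the rule aside, 2.8 kcal/mol separates the value at B3LYP-D3(BJ)/def2-SVP from the value at ωB97M-V/def2-TZVP.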